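Start at the ring of atoms in which the bonds change: at the saddle point of `C[CH:2]=[C:4](O)O.C/[N:3]=[CH:7]\C>>C[N:3]1[C:4](O)(O)[CH:2](C)[CH:7]1C` the reacting atoms C2, C4, N3 and C7 form a ring of four atoms. A carbon-carbon bond forms, a carbon-nitrogen bond forms, a carbon-carbon double bond becomes a single bond and a carbon-nitrogen double bond becomes a single bond: this pattern the step shares with the other members of its class, steps that start from two molecules, all from a public data set, all recomputed at one level. In the steps of one class the same bonds change and the same ones share an atom; the members have at most 10 non-hydrogen atoms.

Now this step's own atoms. One molecule is the alkene `C[CH:2]=[C:4](O)O`, its double bond running between C2 and C4. C4 is the end with two hydroxyl groups; C2 is the other end, with one methyl group and one hydrogen. The other molecule is the imine `C/[CH:7]=[N:3]\C`, its double bond running between C7 and N3. N3 bears a methyl group; C7 bears a methyl group and one hydrogen, and these two methyl groups are drawn on the same side of the double bond. The new bond C7-C2 forms between the two carbons that each carry a methyl group and a hydrogen. The new bond N3-C4 forms between the nitrogen and the carbon with the two hydroxyl groups. C4-C2 drops to a single bond, and C7-N3 drops to a single bond. New in the product `C[CH:7]1[CH:2](C)[C:4](O)(O)[N:3]1C` is a four-membered ring: N3 now has three carbon neighbours, C4 is a ring carbon with both hydroxyl groups, and C2 and C7 are adjacent ring carbons with a methyl group and a hydrogen each.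

In this class two molecules meet at the saddle point; level, geometries and harmonic frequencies: B3LYP-D3(BJ)/def2-SVP; ideal gases, 298.15 K, 1 atm each; barriers count from the separated molecules. A Gibbs free energy of activation adds to the electronic barrier the changes in zero-point energy, thermal enthalpy and, times minus the temperature, entropy. This step's barrier: 42.6 kcal/mol in electronic energy, 57.5 kcal/mol in free energy; the correction is +14.9 kcal/mol. Taken alone the entropy term amounts to +15.5 kcal/mol; joining two freely moving molecules into one unit at the saddle point trades translation and rotation for vibration. Four in five of 82 counted steps of the class show a correction from +12.1 kcal/mol to +14.4 kcal/mol, median +13.4 kcal/mol; this step's correction lies over that range. To estimate a further step of this class, add 13.4 kcal/mol to its electronic barrier and expect to be within 1.3 kcal/mol, as for at least four in five counted steps. This step's own sum, 56.0 kcal/mol, misses the computed 57.5 kcal/mol by 1.5 kcal/mol: outside the margin.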